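The 3-nitrophenyl member: `O=[N+]([O-])c1cccc([C@H:8]2[CH:3]=[CH:6][CH2:4][S@@:5](=O)[O:2]2)c1>>O=[N+]([O-])c1cccc(/[CH:8]=[CH:3]/[CH:6]=[CH2:4])c1.O=[S:5]=[O:2]`

The 4-fluorophenyl member: `O=[S@:5]1[CH2:4][CH:6]=[CH:3][C@@H:8](c2ccc(F)cc2)[O:2]1>>O=[S:5]=[O:2].Fc1ccc(/[CH:8]=[CH:3]/[CH:6]=[CH2:4])cc1`

The two reactions drawn here belong to one class: read from left to right, each is a retro-hetero-Diels-Alder loss of sulfur dioxide from a sultine to a diene.

The single change between the two structures lies in the aryl group on C8: the 3-nitrophenyl member carries a nitro group meta to the ring carbon bonded to C8, and the 4-fluorophenyl member carries a fluorine atom para to that carbon. The rest of each reactant is the same six-membered ring of C8, C3, C6, C4, S5 and O2. C3 and C6 share the carbon-carbon double bond of this ring. C4 is a methylene carbon between C6 and S5. S5 bears one further oxygen outside the ring and is also bonded to O2, which links it to C8. In both reactions two bonds break, C4-S5 and C8-O2, and the ring opens. C6-C3 drops to a single bond. C4-C6 rises to a double bond, as does C3-C8. O2-S5 also rises to a double bond. The aryl group therefore sits on an atom that loses a bond, and the nitro group and the fluorine atom stand further off, on the aryl ring. The products are sulfur dioxide, which contains S5 and O2, and an open chain of C8, C3, C6 and C4, with C4 as its methylene end and the aryl group on C8 at the other end.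

One set of geometries, from the gas phase, serves both media; for either member a barrier is the height above the reactant at its lowest located minimum; two barriers that lie 1.0 kcal/mol or less apart count as too close to call; every barrier below is an electronic energy at B3LYP-D3(BJ)/def2-SVP.

The 3-nitrophenyl member's barrier stands at 17.2 kcal/mol and the 4-fluorophenyl member's at 16.2 kcal/mol in the gas phase; the gap, 1.0 kcal/mol, is too close to call.

In a conductor-like polarizable continuum model of toluene the calculation gives 16.8 kcal/mol for the 3-nitrophenyl member and 15.6 kcal/mol for the 4-fluorophenyl member; the gap is 1.2 kcal/mol, and the lower barrier is the 4-fluorophenyl member's.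

The 3-nitrophenyl member's barrier moves by -0.4 kcal/mol from the gas phase to the conductor-like model of toluene, the 4-fluorophenyl member's by -0.6 kcal/mol; taken as the 4-fluorophenyl member's barrier less the 3-nitrophenyl member's, the gap is -1.0 kcal/mol in the gas phase and -1.2 kcal/mol in the conductor-like model of toluene, a move of 0.2 kcal/mol.

For the 240 pairs counted in this class, which 221 reactions make up, the same change of medium moves a barrier by 0.3 kcal/mol in the median and a pair's gap by 0.2 kcal/mol, sizes without sign; eight of ten gaps move by 0.4 kcal/mol or less; 117 of the pairs have a gap that is called in the gas phase: in the conductor-like model of toluene the order is kept in 112 of these, turned round in none and too close to call in 5; this pair is one of those counted.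

As for a further pair of this class, carry the gap over from the gas phase to the conductor-like model of toluene unchanged and allow 0.4 kcal/mol, which covers eight cases of ten; the barriers themselves move somewhat further: 0.3 kcal/mol in the median against 0.2 kcal/mol, less than twice as far; none of these numbers says how accurate the continuum model is.

With 0.2 kcal/mol, the move of this pair's gap lies within the allowance of 0.4 kcal/mol; in the gas phase the two are too close to call; in the conductor-like model of toluene the 4-fluorophenyl member has the lower barrier.

How often such an estimate holds was counted on some computed cases of the class; for further cases it may hold less often.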